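How does the molecule get from one side of `CC(=O)c1ccc(-c2cc[c:1]([N+:9]#[C-:2])cc2)cc1>>CC(=O)c1ccc(-c2cc[c:1]([C:2]#[N:9])cc2)cc1` to the other, and how high is the climb?

Let's start with what sits on the reacting atoms. C1 is a carbon of a benzene ring, and the one group it carries begins with N9. N9 bears a formal positive charge and is triple-bonded to C2, a terminal carbon with a formal negative charge. Across the ring from C1, in the para position, stands a second benzene ring, joined by a single bond. That second ring carries an acetyl group at its own para position.

As drawn, from left to right, this step is a rearrangement of an isocyanide to a nitrile.

Now compare the two sides. C1-C2 forms and C1-N9 breaks, and those are the only two bonds on the list of changes. N9 remains attached to C2, and the pair ends up as the cyano group on C1. One note on terms for later: charges are IAO charges and bond orders are Wiberg bond orders in the IAO basis, at B3LYP-D3(BJ)/def2-SVP.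

Before any numbers, let's follow a forecaster who saw only the structures. The forecaster pictured C1 passing from N9 to C2 in a single bridged motion. The forecaster reasoned that C1-N9 should be a strong bond. The acetyl group on the remote ring should reach C1 only weakly. The extended aryl system might spread the developing charge at C1 a little, so the barrier should sit slightly under that of a plain phenyl isocyanide. A long C1-C2 distance should mark the saddle point, and the forecaster expected a stretched C1-N9 bond there too. It reasoned that C1-N9 should stand further along than C1-C2 in its change of bond order.

Now for the calculation. The two ends of the path have C1-N9 measuring 1.38 Å at the reactant end of the path and C1-C2 measuring 1.43 Å at the product end of the path. Between them, the optimised saddle point has 1.63 Å for C1-C2 and 1.78 Å for C1-N9 at the transition state. For the forming bond, the forecast of 1.85 Å for C1-C2 is 0.22 Å longer than the calculated value. The breaking bond comes next: the forecast of 1.75 Å for C1-N9 is 0.03 Å shorter than the calculated value and counts as a hit.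

How far has each bond travelled at that point? The structure carries a bond order of 0.69 for C1-C2 and a bond order of 0.45 for C1-N9. In terms of progress, C1-C2 has covered 63% of the way to its product bond order. Likewise, C1-N9 has covered 59% of the way to its product bond order. The blind forecast that C1-N9 would be further along than C1-C2 at the transition state stays open: the calculation does not settle it. On average the two forming and breaking bonds stand at 61% of their change in bond order at the transition state. So where does the saddle point lie between the two sides? This is a late transition state. Along the path the bonds change in one stage.

Now we can answer how high the climb is. Here, energies are given in electronic energy with zero-point energy at ωB97M-V/def2-TZVP//B3LYP-D3(BJ)/def2-SVP in the gas phase, unless something else is named, and a barrier is counted from the reactant at its lowest located minimum. The calculation arrives at a barrier of 35.5 kcal/mol in electronic energy with zero-point energy above the reactant at its lowest located minimum at ωB97M-V/def2-TZVP//B3LYP-D3(BJ)/def2-SVP in the gas phase. The blind forecast of 38.0 kcal/mol for the barrier in electronic energy with zero-point energy above the reactant at its lowest located minimum at ωB97M-V/def2-TZVP//B3LYP-D3(BJ)/def2-SVP in the gas phase lies 2.5 kcal/mol over the calculated value.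

Does a surrounding medium move that number? Going from the gas phase to the SMD (solvation model based on density) continuum model of acetonitrile at B3LYP-D3(BJ)/def2-SVP, in electronic energy, moves the barrier, counted from the reactant at its lowest located minimum, by 0.5 kcal/mol, which counts as about the same.

And where does the step end? The two sides differ by a reaction energy of -19.4 kcal/mol in electronic energy with zero-point energy between the separate, relaxed molecules of the two sides at ωB97M-V/def2-TZVP//B3LYP-D3(BJ)/def2-SVP in the gas phase.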